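Shown `C(C[CH2:1][Br:4])C[N:6]([C@@H](C)C(=O)N(CC#C)C)Cc1ccc(OCc2cc(ccc2)F)cc1>>c1cc(C[N+:6]2([CH2:1]CCC2)[C@H](C(=O)N(CC#C)C)C)ccc1OCc1cc(F)ccc1.[Br-:4]`, the forecaster thought of the lone pair on N6 and of the back side of C1. The step is a ring closure in which an amine displaces bromide from its own chain. The drawn product holds a five-membered ring with a positive nitrogen, beside a bromide anion.

The forecaster reasoned that the lone pair would attack C1 from behind and expel bromide. It reasoned that two neutral groups would become a cation and an anion, with nothing nearby to cushion the developing charges. Several things should help: closing a five-membered ring would freeze only a few rotors of the chain, C1 would be open to attack, and bromide would leave readily. The departing bromide might also draw electrostatic support from nearby polarized hydrogens. Other things should hinder: the branched carbon and the benzyl group on N6 would get in the way, the neighbouring amide carbonyl would make the nitrogen less basic, and the short tether would bend the attack angle away from linear. The forecaster judged that the tether would offset only part of the penalty for separating charge, and it guessed one figure for the free energy barrier. For the geometry, the forecaster expected a carbon-bromine bond stretched well beyond its normal length. The forecaster expected the forming N6-C1 bond to be substantially made, with the ring constraint keeping it from getting any shorter. It reasoned that the uncushioned charges would favour a transition state lying toward the product.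

Both energies and geometries come from a neural network potential, OrbMol v2. Throughout, the measure is gas-phase free energy (low modes after Grimme, 1 atm and 298 K), from the starting minimum, save where noted.

The step comes with a barrier of 27.4 kcal/mol. The blind forecast of 23.0 kcal/mol for the barrier lay 4.4 kcal/mol too low. The step also carries a reaction energy of 6.5 kcal/mol, from one end of the path to the other, the products lying together as an ion pair. The path was followed from a single initial conformer.

Now the geometry. The reactant has C1-Br4 measuring 1.95 Å at the start of the path, and the product has N6-C1 of length 1.53 Å at the path's end. The bond orders are of Wiberg's kind, from GFN2-xTB. The calculation assigns a bond order of 0.32 for N6-C1 at the saddle and a bond order of 0.55 for C1-Br4. By these bond orders, the saddle lies earlier than the product-like one that the forecaster expected. The optimised structure shows N6-C1 measuring 2.06 Å at the saddle. The guess of 2.03 Å for N6-C1 lay 0.03 Å too short. For the breaking bond, the same structure has C1-Br4 at 2.49 Å at the transition state. The guess of 2.55 Å for C1-Br4 ended up 0.06 Å too long. The potential approximates ωB97M-V/def2-TZVPD. The uphill reaction energy belongs to the gas phase. A polar solvent stabilises the ammonium and bromide ions, and there such a ring closure runs downhill.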